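`N#C[C:5]#[N+:9][O-:3].CN(C)C(=O)[C:7]#[N:8]`

Let us start with what the structures carry, atom by atom. In the first molecule a cyano group sits on C5, C5 is triply bonded to N9, and N9 carries the formal positive charge, with O3 on N9 carrying the formal negative charge. In the second molecule a dimethylamide group is joined through its carbonyl carbon to C7, and C7 is triply bonded to N8. So each reacting carbon, C5 and C7, has a named group right beside it. Let us write the whole step on the board: `N#C[C:5]#[N+:9][O-:3].CN(C)C(=O)[C:7]#[N:8]>>CN(C)C(=O)[c:7]1[o:3][n:9][c:5](C#N)[n:8]1`. As drawn, from left to right, this step is a 1,3-dipolar cycloaddition of a nitrile oxide to a cyano group.

Now we read the right-hand side. It holds a five-membered ring of C7, O3, N9, C5 and N8, with the cyano group on C5 and the dimethylamide group on C7. Two bonds form. C5-N8 is a new bond between carbon and nitrogen, and O3-C7 is a new bond between oxygen and carbon. C5-N9 and N8-C7 are triple on the left and stand in the ring on the right, and N9-O3 stands in the ring as well. Two things stay open, the place of the transition state and the order in which the new bonds appear, and we take each where the path reaches it.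

Let us fix our conventions. The setting, unless another is named: electronic energy, B3LYP-D3(BJ)/def2-SVP, the gas phase, with a barrier measured from the complex of the two partners. Charges are IAO charges and bond orders are Wiberg bond orders in the IAO basis.

Our eyes go to C5-N8 and O3-C7: at 2% of the stretch of the path in which the bonds change, the electronic energy at B3LYP-D3(BJ)/def2-SVP in the gas phase is 11.1 kcal/mol above the complex of the two partners, with C5-N8 at 2.30 Å (bond order 0.09), O3-C7 at 2.56 Å (0.05).

Where does the transition state lie? 27% of the stretch of the path in which the bonds change lies before the transition state. The calculation gives a barrier of 17.7 kcal/mol in electronic energy above the complex of the two partners at B3LYP-D3(BJ)/def2-SVP in the gas phase. Beside it stands a barrier of 19.0 kcal/mol in electronic energy above the complex of the two partners at ωB97M-V/def2-TZVP//B3LYP-D3(BJ)/def2-SVP in the gas phase. How far have the two forming bonds come at that saddle point? Early or late is judged here by the bond orders: on average the two forming bonds have come 23% of their way at the transition state (early under 40%, late over 60%), which makes it early; the place on the way, in per cent of the stretch, is a second measure.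

And do C5-N8 and O3-C7 change together or one after the other? Along the path O3-C7 lags behind C5-N8. Along the path the bonds change in one stage. Each forming bond has its own mark on the stretch: C5-N8 is half changed at 40% of the stretch of the path in which the bonds change, and O3-C7 is half changed at 69% of that stretch.

We return to C5-N8 and O3-C7: at 49% of the stretch of the path in which the bonds change, the electronic energy at B3LYP-D3(BJ)/def2-SVP in the gas phase is 8.6 kcal/mol above the complex of the two partners, with C5-N8 at 1.64 Å (bond order 0.78), O3-C7 at 2.17 Å (0.36). The path goes on beyond the point at 49% of that stretch: the energy there is still 50.0 kcal/mol above the minimum at the product end of the path. The calculation has a reaction energy that comes to -41.4 kcal/mol in electronic energy between the minima at the two ends of the path at B3LYP-D3(BJ)/def2-SVP in the gas phase.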